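The forecaster could see the structures, the bonds that change, the level and the medium, and it could see no number of the calculation. The drawn reaction is `O=C1CC[N+:6](=[CH2:9])[N-:1]1.C/[CH:7]=[CH:5]\OC(F)(F)F>>C[C@@H:7]1[N:1]2C(=O)CC[N:6]2[CH2:9][C@@H:5]1OC(F)(F)F`. As drawn, from left to right, this step is a 1,3-dipolar cycloaddition of an azomethine imine to an alkene. Partner A is `[CH2:9]=[N+:6]1CCC(=O)[N-:1]1`, which bears N1, N6 and C9, and partner B is `C/[CH:7]=[CH:5]\OC(F)(F)F`, which bears C5 and C7.

Partner A is a five-membered ring of a carbonyl carbon, two methylene carbons and two adjacent nitrogens. N1 carries the formal negative charge and is bonded to the carbonyl carbon, while N6 carries the formal positive charge and a double bond to the exocyclic methylene carbon C9. Partner B has a double bond between C5 and C7. C7 bears a methyl group, C5 bears a trifluoromethoxy group, and these two groups stand cis as drawn. C9-C5 and N1-C7 are the two bonds that form, C9-N6 drops to a single bond, and C5-C7 drops to a single bond. The product holds two five-membered rings that share one nitrogen-nitrogen bond. In it, C9 is a ring methylene between N6 and C5, C5 carries the trifluoromethoxy group, and C7 carries the methyl group and is bonded to N1.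

The forecaster reasoned that the trifluoromethoxy group would withdraw inductively and donate little, which would leave the alkene nearly neutral electronically. The forecaster judged that the ring carbonyl would activate the dipole moderately by lowering the energy of its accepting orbital. The forecaster concluded that neither partner would be strongly matched to the other. It reasoned that the free energy would add an entropic cost for bringing two molecules into one ordered transition state. Those two contributions should fix the height of the barrier. For the lengths, the forecaster reasoned that the carbon terminus C9 would be the more reactive end of the dipole. C9-C5 should therefore be the shorter of the two forming bonds at the transition state. The forecaster thought that a bias toward charge transfer from C7 would limit the difference between the two distances. The forecaster judged that both distances would be typical of a transition state midway between reactants and ring. The forecaster concluded that the position would be central.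

The optimised saddle point has C9-C5 at 2.16 Å at the transition state. The forecast of 2.20 Å for C9-C5 came out 0.04 Å too long, which counts as a hit. The other forming bond in this structure appears as N1-C7 at 2.24 Å. The forecast of 2.40 Å for N1-C7 came out 0.16 Å too long. The path ends with C9-C5 at 1.54 Å at the product end of the path and N1-C7 at 1.45 Å.

The bonding itself is the next question, and by bond order is meant the Wiberg bond order in the IAO basis, by charge the IAO charge, at B3LYP-D3(BJ)/def2-SVP. The bond order of N1-C7 at the transition state, 0.29, is smaller than that of C9-C5, 0.39. For the two drawn double bonds, the same structure has a C9-N6 bond order of 1.38 at the transition state and a C5-C7 bond order of 1.49. How far have the forming bonds come? C9-C5 has covered 40% of the way to its product bond order, and N1-C7 has covered 30% of the way to its product bond order. The two forming bonds have made 35% of their change in bond order on average, and the calculation adds a synchronicity of 0.86 at the transition state. The blind forecast that the transition state would be central does not hold: the saddle point is early.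

The charges on the ring-forming atoms come next. On partner A the path starts with C9 with a charge of -0.21 e at the reactant end of the path and N1 with a charge of -0.34 e. The saddle point has C9 with a charge of -0.16 e at the transition state and N1 with a charge of -0.30 e. On partner B the path starts with C5 with a charge of -0.01 e at the reactant end of the path and C7 with a charge of -0.12 e. The saddle point has C5 with a charge of -0.02 e at the transition state and C7 with a charge of -0.08 e.

The text now turns to energies, and the level is ωB97M-V/def2-TZVP//B3LYP-D3(BJ)/def2-SVP in the gas phase, the energies are given in free energy (harmonic, 1 atm) and a barrier is counted from the separated molecules, unless something else is named. Partner A has the HOMO of partner A at -6.2 eV at B3LYP-D3(BJ)/def2-SVP and the LUMO of partner A at -1.7 eV at B3LYP-D3(BJ)/def2-SVP. Partner B has the HOMO of partner B at -7.0 eV at B3LYP-D3(BJ)/def2-SVP and the LUMO of partner B at 0.1 eV at B3LYP-D3(BJ)/def2-SVP. Across the two partners, the gap from the HOMO of partner A to the LUMO of partner B at B3LYP-D3(BJ)/def2-SVP, 6.4 eV, is larger than the gap from the HOMO of partner B to the LUMO of partner A at B3LYP-D3(BJ)/def2-SVP, 5.4 eV. Bending both molecules into the shapes of the saddle point has its price, and the electronic distortion energy of partner B at B3LYP-D3(BJ)/def2-SVP in the gas phase, 11.0 kcal/mol, is smaller than that of partner A, 13.2 kcal/mol. The 13.2 kcal/mol of electronic energy to distort partner A, the 11.0 kcal/mol of electronic energy to distort partner B and the electronic interaction energy of -18.9 kcal/mol between them add up to the barrier of 5.3 kcal/mol in electronic energy above the separated molecules at B3LYP-D3(BJ)/def2-SVP in the gas phase.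

A continuum treatment of the medium enters next. The barrier, counted from the separated molecules, rises by 1.8 kcal/mol on the way from the gas phase into the SMD (solvation model based on density) continuum model of toluene, at B3LYP-D3(BJ)/def2-SVP, in electronic energy. For the other medium, the barrier, counted from the separated molecules, rises by 3.5 kcal/mol on the way from the gas phase into the SMD (solvation model based on density) continuum model of acetonitrile, at B3LYP-D3(BJ)/def2-SVP, in electronic energy. Across the whole step, the calculation has a -25.5 kcal/mol reaction energy at ωB97M-V/def2-TZVP//B3LYP-D3(BJ)/def2-SVP in the gas phase, in free energy (harmonic, 1 atm), between the separate, relaxed molecules of the two sides.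

The free-energy barrier remains. Level after level on the same structures (the saddle point and the minima on both sides, from B3LYP-D3(BJ)/def2-SVP), the barrier in free energy (harmonic, 1 atm) above the separated molecules in the gas phase reads 20.8 kcal/mol at B3LYP-D3(BJ)/def2-SVP, 29.7 kcal/mol at B3LYP/6-31G(d), 23.6 kcal/mol at M06-2X/6-311+G(d,p), 21.9 kcal/mol at M06-2X/6-31G(d) and 25.6 kcal/mol at ωB97M-V/def2-TZVP. The blind forecast of 27.0 kcal/mol for the barrier in free energy (harmonic, 1 atm) above the separated molecules at ωB97M-V/def2-TZVP//B3LYP-D3(BJ)/def2-SVP in the gas phase came out 1.4 kcal/mol too high, which counts as a hit.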